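Which groups sit on or next to the reacting atoms of `COC(=O)C[C:9]1=[CH:8][CH2:4]O[CH2:7]1>>COC(=O)C[c:9]1[cH:8][cH:4]o[cH:7]1.[H][H]`? The reactant is a ring of five atoms, four carbons and one oxygen, with one carbon-carbon double bond. That double bond joins C9 to C8. C9 carries the side chain, a methylene group bonded to a methyl ester group. C8 carries one hydrogen. C4 and C7 are the two ring carbons bonded to the oxygen, and each of them carries two hydrogens: H4 is one of those on C4, and H7 is one of those on C7.

How do these groups stand around the carbons that give up hydrogen? C7 is bonded to C9, so the side chain sits on the neighbour of C7. C4 is bonded to C8, whose one substituent is its hydrogen. The ring oxygen stands between C4 and C7 and is next to both of them.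

What comes out on the right? The products are dihydrogen and a furan ring that carries the same side chain on C9.

The step drawn here, read from left to right, is a loss of dihydrogen from a five-membered ring (a 1,4-elimination across the ring).

Which bonds break, and which one forms? Two bonds break: H4-C4 breaks, and C7-H7 breaks. One bond forms: H4-H7 is the new bond, and it joins the two hydrogens that left the ring carbons.

What happens inside the ring? C4-C8 rises to a double bond. C9-C7 rises to a double bond. C8-C9 drops to a single bond. The ring therefore has one double bond on the left and two on the right.

What stays as it was? The ring oxygen stays bonded to C4 and to C7, the side chain stays on C9, and C8 keeps its hydrogen. C4 and C7 each end with one hydrogen. The methyl ester group is the same on both sides of the arrow, and every species is neutral as drawn, with no formal charge on any atom.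

How far have these bonds come at the saddle point of this step?

Energies are electronic, at B3LYP-D3(BJ)/def2-SVP in the gas phase, counted from the minimum at the reactant end of the path; how far a bond has come means the share made of its change in Wiberg bond order between the path's two ends. 51.7 kcal/mol is the barrier, +12.1 kcal/mol the reaction energy. At the saddle point H4-H7 measures 1.06 Å (bond order 0.42), H4-C4 measures 1.51 Å (bond order 0.46) and C7-H7 measures 1.51 Å (bond order 0.46).

At the saddle point the three forming and breaking bonds have come 47% of their way on the mean; its class, 128 steps computed alike, has a median of 47%, with eight of ten from 45% to 55%: this step lies inside that span. These steps split at their median reaction energy, +10.1 kcal/mol: the less uphill half has its saddle points at a median of 45%, the other half at 48%: in this class the bonds have come less far at the saddle points of the less uphill steps; this step is of the more uphill half. Three classes computed alike, in the order of their median reaction energies, each with that median and with the median of how far the bonds have come at its saddle points: 233 steps of the kind a 1,3-dipolar cycloaddition of a diazo compound to an alkyne: -44.0 kcal/mol, 27%; 32 steps of the kind a cycloreversion of a primary ozonide to a carbonyl oxide and a carbonyl compound: -10.1 kcal/mol, 54%; this step's own class, 128 steps: +10.1 kcal/mol, 47%. Within 8 points of the median of this step's class: there lie eight of ten or more of its steps, and so much a next step of the class has to allow for; less far the less uphill that next step is.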